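`C1CC1[N+:1](=[CH2:2])[O-:8].CCC[C:7]#[N:4]>>CCC[C:7]1=[N:4][CH2:2][N:1](C2CC2)[O:8]1`

`CC[N+:1](=[CH2:2])[O-:8].CCC[C:7]#[N:4]>>CCC[C:7]1=[N:4][CH2:2][N:1](CC)[O:8]1`

The two reactions shown share their class: either one, taken from left to right as drawn, is a 1,3-dipolar cycloaddition of a nitrone to a cyano group.

The cyclopropyl member bears a cyclopropyl group where the ethyl member bears an ethyl group; that group is the single change between the two reactions. The left-hand side of each reaction holds two separate molecules. One is a nitrone, in which N1 is doubly bonded to the methylene carbon C2 and singly bonded to O8, with a positive formal charge on N1 and a negative one on O8. The other is butanenitrile, whose cyano group is the triple bond between C7 and N4, with a propyl chain on C7. The right-hand side of each reaction holds one molecule, built around a ring of five atoms: N1, C2, N4, C7 and O8. It has two new bonds, C2-N4 and O8-C7. C2-N1 drops to a single bond, N4-C7 drops from a triple to a double bond, and the formal charges on N1 and O8 are gone. On both sides the changed group is bonded directly to N1, an atom whose bond to C2 changes; on the right-hand side, N1 is a ring atom.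

Reactants and products keep their gas-phase structures, and the solvent model is applied to these in a single-point calculation; neither the kind of energy nor the level changes: each number is an electronic reaction energy at B3LYP-D3(BJ)/def2-SVP; one definition serves both members: right-hand side less left-hand side, taken between the separate, relaxed molecules of the two sides; which member has the lower, that is the more negative, reaction energy is said only for differences above 1.0 kcal/mol.

For the reaction energy in the gas phase the calculation returns -26.3 kcal/mol for the cyclopropyl member and -25.9 kcal/mol for the ethyl member: a difference of 0.4 kcal/mol, too close to call.

The reaction energies in a conductor-like polarizable continuum model of acetonitrile are -20.4 kcal/mol (the cyclopropyl member) and -19.2 kcal/mol (the ethyl member): the cyclopropyl member is lower in reaction energy by 1.2 kcal/mol.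

On paper, the ethyl member's reaction forwards and the cyclopropyl member's backwards add up to an exchange, whose energy is the ethyl member's reaction energy less the cyclopropyl member's.

The step from the gas phase to the conductor-like model of acetonitrile changes the reaction energy of the cyclopropyl member by +5.9 kcal/mol and that of the ethyl member by +6.7 kcal/mol; the difference between the two changes by 0.8 kcal/mol, from +0.4 kcal/mol to +1.2 kcal/mol.

For 48 pairs from 43 reactions of the class, one reaction energy shifts by 5.1 kcal/mol and a pair's difference by 0.7 kcal/mol (median sizes); in eight pairs out of ten the difference changes by 2.6 kcal/mol at most; for the 27 pairs that can be ranked in the gas phase, the ranking in the conductor-like model of acetonitrile is the same in 25, reversed in 2 and too close to call in none; this pair was itself counted.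

On a further pair from this class, no correction is applied: the difference in the gas phase is taken over in the conductor-like model of acetonitrile, and eight times out of ten that misses by 2.6 kcal/mol or less; of the 27 ranked pairs the ranking survives in 25; for a single reaction energy the median shift is 5.1 kcal/mol, two times the difference's 0.7 kcal/mol or more; agreement between the two settings is counted; the accuracy of the continuum model is a separate matter.

This pair's own difference changes by 0.8 kcal/mol between the two settings, within the rule's 2.6 kcal/mol; in the gas phase no lower member can be named, while in the conductor-like model of acetonitrile the cyclopropyl member lies lower.

How often such an estimate holds was counted on some computed cases of the class; for further cases it may hold less often.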